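Let us begin with what you can read off the drawing. Here is the first molecule, `CC(C)(C)[S@:5](=[O:6])[S:1][CH2:8]c1cc(F)cc(F)c1`. What sits on the reacting atoms? C8 carries H8, S1 and a 3,5-difluorophenyl ring, while S5 carries O6 and a tert-butyl group. Now look at the partner, `CC(C)(C)[S@@:5](=[O:6])[S:1][CH2:8]c1ccc(F)cc1`. The labels stay, and the ring on C8 is now 4-fluorophenyl. That ring is the one change in the pair, and it stands on an atom that loses a bond.

What happens to these atoms? Read the reaction as drawn: `CC(C)(C)[S@:5](=[O:6])[S:1][CH2:8]c1cc(F)cc(F)c1>>CC(C)(C)[S:5][OH:6].Fc1cc(F)cc([CH:8]=[S:1])c1`. H8-C8 breaks, H8-O6 forms and S1-S5 breaks. C8-S1 rises to a double bond, and S5-O6 drops to a single bond. At the transition state, O6, H8, C8, S1 and S5 form a ring of five atoms.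

What would you guess from the structures alone? The forecaster reasoned that H8 would leave C8 as a proton. It reasoned that C8 would take on partial negative character. The forecaster argued that anything stabilizing that charge should lower the barrier. It pictured the two meta fluorines pulling electron density inductively, with no donation back to the benzylic position. The para fluorine was thought to give part of its pull back through its lone pairs. The forecaster concluded that the 3,5-difluorophenyl ring would be the stronger acceptor and would give the lower barrier. It judged that the reactants should feel the change much less. It also guessed a figure for the gap between the two barriers.

Now for the energies. Unless something else is named, an energy here is an electronic energy at ωB97M-V/def2-TZVP on geometries from B3LYP-D3(BJ)/def2-SVP in the gas phase and a barrier is counted from the reactant at its lowest located minimum. The blind forecast that the 3,5-difluorophenyl member would have the lower barrier holds: the barrier in electronic energy above the reactant at its lowest located minimum at ωB97M-V/def2-TZVP//B3LYP-D3(BJ)/def2-SVP in the gas phase for the 4-fluorophenyl member, 25.1 kcal/mol, is higher than that for the 3,5-difluorophenyl member, 23.9 kcal/mol. On the size of the gap, the blind forecast of 1.5 kcal/mol for the gap by which the 3,5-difluorophenyl member would lie below the other, both barriers taken in electronic energy above the reactant at its lowest located minimum at ωB97M-V/def2-TZVP//B3LYP-D3(BJ)/def2-SVP in the gas phase, came out 0.3 kcal/mol too large, which counts as a hit. Hold on to this figure as you go on: the barrier in electronic energy above the reactant at its lowest located minimum at ωB97M-V/def2-TZVP//B3LYP-D3(BJ)/def2-SVP in the gas phase of the 4-fluorophenyl member lies 1.2 kcal/mol above that of the 3,5-difluorophenyl member.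

Now put the two transition states in front of you and take the bonds one at a time. You need one definition for this: by bond order is meant the Wiberg bond order in the IAO basis, at B3LYP-D3(BJ)/def2-SVP. Start at C8, the atom that bears the ring. What has become of the two bonds to H8? H8-C8 and H8-O6 are about equally far along at the transition state of the 3,5-difluorophenyl member, and H8-C8 and H8-O6 are about equally far along at the transition state of the 4-fluorophenyl member.

Then comes the third bond, S1-S5, and with it the distances and how evenly the bonds change. The two members are about the same in the H8-O6 distance, the H8-C8 distance, the S1-S5 distance, the mean share of their change in bond order that the three forming and breaking bonds have made and the synchronicity, all at the transition state.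

Where does the saddle point sit along the path? The transition state is central in both members.

And where does the step end, once the two products stand apart? In the calculation, the reaction energy in electronic energy between the separate, relaxed molecules of the two sides at ωB97M-V/def2-TZVP//B3LYP-D3(BJ)/def2-SVP in the gas phase for the 4-fluorophenyl member, 17.9 kcal/mol, is lower than that for the 3,5-difluorophenyl member, 19.6 kcal/mol.

One last question: what do the barriers look like at the level that gave the geometries? Computed there, the barrier in electronic energy above the reactant at its lowest located minimum at B3LYP-D3(BJ)/def2-SVP in the gas phase for the 3,5-difluorophenyl member, 14.5 kcal/mol, and that for the 4-fluorophenyl member, 14.9 kcal/mol, are about the same.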